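What sits on the reacting atoms in `Fc1cccc([NH2+:3][BH3-:7])c1.C/[CH:6]=[N:8]/C>>Fc1cccc([NH:3][BH2:7])c1.C[CH2:6][NH:8]C`? On the left, N3 carries the fluorinated benzene ring, the hydrogen H3 and the boron B7, with a formal positive charge on N3 and a formal negative charge on B7. The fluorine stands meta to N3. B7 carries H7 and two further hydrogens. In the second molecule, C6 carries a methyl group and one hydrogen, N8 carries a methyl group, and C6 and N8 are joined by a double bond.

As drawn, from left to right, this step is a transfer of two hydrogens from an amine borane to an imine.

What must change? Reading the two sides against each other, H3-N8 and H7-C6 form, while H3-N3 and B7-H7 break. C6-N8 drops to a single bond. The formal charges on N3 and B7 are gone on the right.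

Three things have to be known before anyone can speak of this step's barrier. How high is its saddle point? From which starting point is that height counted? And how far does the number differ from level to level?

The geometries come first: the saddle point and the minima on both sides were optimised at B3LYP-D3(BJ)/def2-SVP. Every other level named below is a single point on those structures. The level is B3LYP-D3(BJ)/def2-SVP in the gas phase and the energies are given in electronic energy, unless something else is named; a barrier is counted from the separated molecules.

So how high is the saddle point? The calculation gives this step a barrier of 1.3 kcal/mol in electronic energy above the separated molecules at B3LYP-D3(BJ)/def2-SVP in the gas phase. But the two molecules can settle into a complex on the way in, and what then is the height of the saddle point? Counted from there, the step has a barrier of 17.4 kcal/mol in electronic energy above the complex of the two partners at B3LYP-D3(BJ)/def2-SVP in the gas phase. Counted from the complex of the two partners the barrier in electronic energy at B3LYP-D3(BJ)/def2-SVP in the gas phase is 16.1 kcal/mol higher than counted from the separated molecules. The depth of the complex is no sharp number here: in a double-zeta basis close partners borrow each other's basis functions, and that lowers both the complex and the transition state by a few kcal/mol against the separated molecules.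

What do the other levels make of this saddle point? One single point has a barrier of 5.6 kcal/mol in electronic energy above the separated molecules at ωB97X-D/6-311+G(d,p)//B3LYP-D3(BJ)/def2-SVP in the gas phase. Next comes a barrier of 6.8 kcal/mol in electronic energy above the separated molecules at ωB97X-D/def2-TZVP//B3LYP-D3(BJ)/def2-SVP in the gas phase.

And what of the two ends of the step, with each molecule relaxed on its own? Here the optimised structures carry a -31.5 kcal/mol reaction energy in electronic energy between the separate, relaxed molecules of the two sides at B3LYP-D3(BJ)/def2-SVP in the gas phase. Beside it stands a -32.0 kcal/mol reaction energy in electronic energy between the separate, relaxed molecules of the two sides at ωB97X-D/6-311+G(d,p)//B3LYP-D3(BJ)/def2-SVP in the gas phase. Then comes a -31.1 kcal/mol reaction energy in electronic energy between the separate, relaxed molecules of the two sides at ωB97X-D/def2-TZVP//B3LYP-D3(BJ)/def2-SVP in the gas phase.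

One question remains, and it concerns the barrier alone: how wide is the gap between each single point and the level of the optimisation? Set against B3LYP-D3(BJ)/def2-SVP, ωB97X-D/6-311+G(d,p)//B3LYP-D3(BJ)/def2-SVP raises the barrier, counted from the separated molecules, by 4.3 kcal/mol, both in electronic energy in the gas phase. And for the remaining level? Set against B3LYP-D3(BJ)/def2-SVP, ωB97X-D/def2-TZVP//B3LYP-D3(BJ)/def2-SVP raises the barrier, counted from the separated molecules, by 5.5 kcal/mol, both in electronic energy in the gas phase.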